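Bonds to make and break, by their labels, in the step as drawn: `N[C:8](N)=[CH2:1].C=[CH:7][N:2](C)C>>C=[CH:7][C:8](N)(N)[CH2:1][N:2](C)C`. A class here gathers steps in which the same bonds change; in this step a carbon-carbon bond forms, a carbon-nitrogen bond forms, a carbon-nitrogen bond breaks and a carbon-carbon double bond becomes a single bond; its fellow members are steps that start from two molecules, from a public data set, recomputed here. Of a structure only the changing bonds, and which of them have an atom in common, decide on membership; 10 non-hydrogen atoms is the largest member's size. C7-C8 forms and N2-C1 forms, each between the two molecules, while N2-C7 breaks and C8-C1 drops to a single bond, each inside one molecule. One molecule is an ethene with two amino groups on the same carbon. That carbon is C8: it has no hydrogen and is double-bonded to C1, a methylene end with two hydrogens. Each amino group on C8 also carries two hydrogens. The other molecule is a vinyl amine. Its nitrogen, N2, carries two methyl groups and is bonded to C7, which gives it three carbon neighbours and no hydrogen. C7 carries one hydrogen and a double bond to a methylene end of its own. Neither molecule has a formal charge. The reacting atoms are C1 and C8 from the ethene, N2 and C7 from the vinyl amine, and at the saddle point they form a ring of four atoms. In the product, C8 bears two amino groups, the vinyl group and C1, while C1 bears two hydrogens and the dimethylamino group through N2. One level throughout, B3LYP-D3(BJ)/def2-SVP, geometries and harmonic frequencies included; 298.15 K, ideal gases at 1 atm each; in this class two molecules meet at the saddle point; each barrier is taken from the separated molecules. From electronic to Gibbs free energy a barrier adds three changes: zero-point energy, thermal enthalpy, and entropy times minus the temperature. The electronic barrier of this step, 66.8 kcal/mol, becomes 80.0 kcal/mol in free energy: the correction amounts to +13.2 kcal/mol. At the saddle point the two partners travel and tumble as one body; the free motion that is lost shows in the entropy term, +13.5 kcal/mol by itself. 210 steps counted for the class: a median correction of +14.1 kcal/mol, four in five between +12.6 kcal/mol and +15.5 kcal/mol; this step's correction lies inside that range. The rule to carry over: electronic barrier plus 14.1 kcal/mol gives the barrier in free energy, within 1.5 kcal/mol for at least four in five counted steps. Here: 66.8 kcal/mol plus 14.1 kcal/mol makes 80.9 kcal/mol, against 80.0 kcal/mol computed: 0.9 kcal/mol apart, inside the margin.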